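`C/[CH:1]=[N+:4](/C)[O-:5].C[C:8](C(F)(F)F)=[CH2:7]>>C[C@H:1]1[N:4](C)[O:5][CH2:7][C@@:8]1(C)C(F)(F)F`

`C/[CH:1]=[N+:4](/C)[O-:5].C[C:8](CO)=[CH2:7]>>C[C@H:1]1[N:4](C)[O:5][CH2:7][C@@:8]1(C)CO`

Read from left to right, both reactions drawn here are of one class: each is a 1,3-dipolar cycloaddition of a nitrone to an alkene.

One group on the alkene separates the two structures: the trifluoromethyl member has a trifluoromethyl group on C8 where the hydroxymethyl member has a hydroxymethyl group. Everything else in the two drawings is the same. The nitrone is the same molecule in both: a three-atom chain C1, N4, O5, with a formal positive charge on N4 and a formal negative charge on O5. C1 carries a methyl group and one hydrogen, and N4 carries a methyl group. C1-N4 is drawn as a double bond. The alkene has a methylene end, C7, double-bonded to C8, and C8 also carries a methyl group as well as the group that varies. In both reactions two bonds form, C1-C8 and O5-C7, and none breaks. C1-N4 drops to a single bond, and C8-C7 drops to a single bond. The changed group sits directly on C8, an atom that gains a bond. Each product is a neutral ring of five atoms, running C1, N4, O5, C7, C8, with C8 bearing four carbon neighbours: C1, C7, the methyl group and the group that varies.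

A gap is called only where it is larger than 1.0 kcal/mol; electronic energy and the level B3LYP-D3(BJ)/def2-SVP apply to every barrier here; the two barriers have the same kind of zero: the separated molecules; each structure is the one optimised in the gas phase, with the solvent model added by a single-point calculation. The trifluoromethyl member's barrier stands at 11.0 kcal/mol and the hydroxymethyl member's at 14.4 kcal/mol in the gas phase, a gap of 3.4 kcal/mol with the trifluoromethyl member as the lower. For the trifluoromethyl member the barrier in a conductor-like polarizable continuum model of acetonitrile is 14.1 kcal/mol, for the hydroxymethyl member it is 17.9 kcal/mol; the trifluoromethyl member's is the lower by 3.8 kcal/mol. The trifluoromethyl member's barrier moves by +3.1 kcal/mol from the gas phase to the conductor-like model of acetonitrile, the hydroxymethyl member's by +3.5 kcal/mol; taken as the hydroxymethyl member's barrier less the trifluoromethyl member's, the gap is +3.4 kcal/mol in the gas phase and +3.8 kcal/mol in the conductor-like model of acetonitrile, a move of 0.4 kcal/mol. For the 348 pairs counted in this class, which 443 reactions make up, the same change of medium moves a barrier by 3.1 kcal/mol in the median and a pair's gap by 0.5 kcal/mol, sizes without sign; eight of ten gaps move by 1.0 kcal/mol or less; taken over the 252 pairs whose gap is called in the gas phase: the same order in the conductor-like model of acetonitrile in 222, the other order in 2, too close to call in 28; this pair is among those counted. If a further pair of this class is in question, carry the gap over from the gas phase to the conductor-like model of acetonitrile unchanged and allow 1.0 kcal/mol, which covers eight cases of ten; a barrier by itself moves by 3.1 kcal/mol in the median, at least twice as far as a gap (0.5 kcal/mol); none of these numbers says how accurate the continuum model is. With 0.4 kcal/mol, the move of this pair's gap lies within the allowance of 1.0 kcal/mol; the pair's order holds: the trifluoromethyl member has the lower barrier in the gas phase and in the conductor-like model of acetonitrile.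

How often such an estimate holds was counted on some computed cases of the class; for further cases it may hold less often.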